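Ahead of any energy, what has to be known is what sits on the reacting atoms. One member as drawn is `C/[CH:5]=[CH:4]/[CH:9]=[CH:6]/C.COCC[CH:1]=[O:3]>>COCC[C@H:1]1[C@@H:5](C)[CH:4]=[CH:9][C@@H:6](C)[O:3]1`. The diene `C/[CH:5]=[CH:4]/[CH:9]=[CH:6]/C` is common to all four members and carries a methyl group on each of its end carbons, C5 and C6. The aldehyde supplies C1 and O3. C5-C1 and C6-O3 are the two bonds that form, and the reacting atoms make a ring of six atoms at the transition state. In the same step, C4-C9 rises to a double bond, while C5-C4, C9-C6 and C1-O3 each drop to a single bond.

What differs, and where? Only the aldehyde differs, and in every member the varied group stands on the carbon next to C1. The fluoro member `O=CCF` and the ethoxy member `CCOCC=O` put a fluorine and an oxygen straight on that carbon. The 3-furyl member `O=CCc1ccoc1` puts a ring carbon there, and the methoxymethyl member `COCCC=O` puts a carbon there that bears the oxygen. Two members thus hold a heteroatom on that carbon, and two hold a carbon.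

What would one expect from these drawings alone? The forecaster reasoned that a group pulling electron density out of the carbonyl by induction would make the aldehyde a better partner and lower the barrier. Fluorine should pull hardest and give the fluoro member the lowest barrier. The forecaster judged oxygen a weaker pull and expected the ethoxy member second. The forecaster expected the 3-furyl member third, with a ring that should pull only mildly but might pick up weak contacts with the diene. The methoxymethyl member should have the highest barrier, with its oxygen one carbon further from the carbonyl.

What follows is electronic energy at ωB97M-V/def2-TZVP on geometries from B3LYP-D3(BJ)/def2-SVP in the gas phase, with each barrier counted from the separated molecules, wherever nothing else is named. How high does each barrier stand? The blind forecast that the barriers would rise in the order the fluoro member, the ethoxy member, the 3-furyl member and the methoxymethyl member does not hold: in rising order of the barrier in electronic energy above the separated molecules at ωB97M-V/def2-TZVP//B3LYP-D3(BJ)/def2-SVP in the gas phase: the fluoro member, 19.9 kcal/mol; the 3-furyl member, 21.6 kcal/mol; the ethoxy member, 23.0 kcal/mol; the methoxymethyl member, 24.7 kcal/mol. Across the four lies a range of 4.8 kcal/mol between the lowest and the highest value of the barrier in electronic energy above the separated molecules at ωB97M-V/def2-TZVP//B3LYP-D3(BJ)/def2-SVP in the gas phase in the series.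

Is that gap visible in the saddle points themselves? By bond order is meant the Wiberg bond order in the IAO basis, by charge the IAO charge, at B3LYP-D3(BJ)/def2-SVP. The transition state is central in all four members. What needs checking now is the pair of bonds in the making. The optimised structures have 2.03 Å for C5-C1 and 2.04 Å for C6-O3 at the transition state of the fluoro member, beside 2.01 Å for C5-C1 and 2.05 Å for C6-O3 at the transition state of the 3-furyl member. Alongside stand 2.02 Å for C5-C1 and 2.05 Å for C6-O3 at the transition state of the ethoxy member and 2.03 Å for C5-C1 and 2.03 Å for C6-O3 at the transition state of the methoxymethyl member.

Does the charge on the carbonyl carbon separate the members any better? The calculation has C1 with a charge of 0.15 e at the transition state of the fluoro member and C1 with a charge of 0.16 e at the transition state of the 3-furyl member. The remaining pair shows C1 with a charge of 0.14 e at the transition state of the ethoxy member and C1 with a charge of 0.16 e at the transition state of the methoxymethyl member.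

One quantity is still unasked: what does the complete step give? In rising order of the reaction energy in electronic energy between the separate, relaxed molecules of the two sides at ωB97M-V/def2-TZVP//B3LYP-D3(BJ)/def2-SVP in the gas phase: the fluoro member, -29.8 kcal/mol; the 3-furyl member, -28.0 kcal/mol, and the ethoxy member, -27.9 kcal/mol, about the same; the methoxymethyl member, -26.4 kcal/mol. Does the reaction energy go along with the barrier here? Among the four members, in every pair that differs in both, the lower barrier in electronic energy above the separated molecules at ωB97M-V/def2-TZVP//B3LYP-D3(BJ)/def2-SVP in the gas phase goes with the lower reaction energy between the separate, relaxed molecules of the two sides; in one further pair the barrier differs though the reaction energy does not.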